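Named by their atom labels, the bonds to be made and broken stand in the reaction as drawn: `COC(=O)[C:9]1=[C:8](C2OCCO2)[N:7](C)[C:1](=[O:2])[C:5]1=O>>COC(=O)[C:9](/[C:8](C1OCCO1)=[N:7]/C)=[C:5]=O.[C-:1]#[O+:2]`. As drawn, from left to right, this step is a loss of carbon monoxide from a pyrrole-2,3-dione to an imidoylketene. N7-C1 and C1-C5 break, and no pair of atoms that stands apart on the left is newly joined on the right. The left side holds one molecule and the right side two. The reactant is built on a five-membered ring of four carbons and one nitrogen, with two neighbouring carbonyl groups and one carbon-carbon double bond. N7 carries a methyl group and is bonded to C8 and C1. C1 bears O2 as its carbonyl oxygen and is bonded to C5, which bears a carbonyl oxygen of its own. C5 is also bonded to C9, and C9 is doubly bonded to C8. C9 carries a methyl ester group, and C8 carries a dioxolane ring, attached through the ring carbon that stands between its two oxygens. On the right, C1 and O2 make up carbon monoxide, and C1-O2 rises to a triple bond, drawn with a negative formal charge on C1 and a positive one on O2. The other product is an open chain, apart from its dioxolane ring. N7-C8 rises to a double bond, which gives an imine unit, and N7 has the methyl carbon and C8 as its two neighbours. C9-C8 drops to a single bond. C5-C9 rises to a double bond, and C5, bonded to C9 and its oxygen alone, is the central carbon of the ketene unit. Electronic energies in the gas phase are used throughout; the geometries come from B3LYP-D3(BJ)/def2-SVP and stay the same at both levels; each reaction energy is taken between the separate, relaxed molecules of the two sides. For this step the calculation gives a reaction energy of 41.5 kcal/mol at B3LYP-D3(BJ)/def2-SVP and of 32.8 kcal/mol at B3LYP-D3(BJ)/def2-TZVP, a shift of -8.7 kcal/mol. In this class, with 226 steps counted, the same change of level shifts the reaction energy by -9.1 kcal/mol in the median, by -9.6 kcal/mol to -8.5 kcal/mol in eight of ten; among those counted, this step lies inside that span. With a further step of this class in hand, take 9.1 kcal/mol off its reaction energy at B3LYP-D3(BJ)/def2-SVP to estimate the one at B3LYP-D3(BJ)/def2-TZVP; 0.6 kcal/mol is the margin (how far that span reaches from its median); what the margin covers is the shift's spread among the counted steps, not the error of either level. On this step: 41.5 kcal/mol less 9.1 kcal/mol gives 32.4 kcal/mol; at B3LYP-D3(BJ)/def2-TZVP the calculation gives 32.8 kcal/mol; the two values lie 0.4 kcal/mol apart, inside the margin.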